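The bonds that have to be made and broken are named by the atom labels of the reaction `CCOC(=O)[C:5]1=[C:1](C)[CH2:2][N:9]=[N:3][CH2:4]1>>CCOC(=O)[C:5]([C:1](C)=[CH2:2])=[CH2:4].[N:9]#[N:3]`. The step drawn here, read from left to right, is a retro-Diels-Alder loss of dinitrogen from a 3,6-dihydropyridazine to a diene. The reactant `CCOC(=O)[C:5]1=[C:1](C)[CH2:2][N:9]=[N:3][CH2:4]1` is a six-membered ring of four carbons and two nitrogens, joined in the sequence C5, C1, C2, N9, N3, C4 and closed by the bond from C4 to C5. Its two double bonds are C1-C5, between carbons, and N3-N9, between the nitrogens. C2 and C4 each carry two hydrogens. C1 bears a methyl group, and C5 bears an ethyl ester group, attached through the carbonyl carbon. The two bonds that break are C2-N9 and C4-N3. The drawing has no new bond between atoms that were apart in the reactant. C2-C1 rises to a double bond, and C5-C4 rises to a double bond. C1-C5 drops to a single bond. N3-N9 rises to a triple bond. The product side holds two separate molecules. One is the open-chain diene `[CH2:2]=[C:1](C)[C:5](=[CH2:4])C(=O)OCC`, with C2 and C4 as its methylene ends and C1 and C5 as its inner carbons. The other is dinitrogen `[N:9]#[N:3]`, made up of N9 and N3. The energies are electronic, in the gas phase; both levels are run on one set of geometries, from B3LYP-D3(BJ)/def2-SVP; a reaction energy is the difference between the separate, relaxed molecules of the two sides. For this step the calculation gives a reaction energy of -25.8 kcal/mol at B3LYP-D3(BJ)/def2-SVP and of -31.8 kcal/mol at ωB97M-V/def2-TZVP; the shift is -6.0 kcal/mol. For this class (345 counted steps), the shift has its median at -5.0 kcal/mol; -6.5 kcal/mol to -3.4 kcal/mol holds eight of ten; among those counted, this step lies inside that span. For a further step of this class, its reaction energy at B3LYP-D3(BJ)/def2-SVP less 5.0 kcal/mol stands for the one at ωB97M-V/def2-TZVP, with a margin of 1.6 kcal/mol, as far as that span reaches from the median; what the margin covers is the shift's spread among the counted steps, not the error of either level. Applied to this step, the rule turns -25.8 kcal/mol into -30.8 kcal/mol (less 5.0 kcal/mol); the calculation at ωB97M-V/def2-TZVP has -31.8 kcal/mol; 1.0 kcal/mol apart, inside the margin.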